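The reaction as drawn is `N#C/[CH:4]=[CH:3]/[CH:5]=[CH2:6].CC1(C)CC(C)(C)[C:9]1=[S:1]>>CC1(C)CC(C)(C)[C:9]12[C@H:4](C#N)[CH:3]=[CH:5][CH2:6][S:1]2`. Partner A is `[CH2:6]=[CH:5]/[CH:3]=[CH:4]/C#N`, which bears C3, C4, C5 and C6, and partner B is `CC1(C)CC(C)(C)[C:9]1=[S:1]`, which bears S1 and C9. In partner A a cyano group sits on C4, at one end of the chain C4, C3, C5, C6; C3 and C5 carry only hydrogen, and C6 is a bare methylene end. Partner B is built on a four-membered carbon ring, with two methyl groups on each of two ring carbons. Those two carbons flank C9, which carries S1 as the thiocarbonyl sulfur. As drawn, from left to right, this step is a hetero-Diels-Alder reaction of a diene with a thiocarbonyl compound. Two bonds form, C4-C9 and C6-S1, and a new ring closes through S1, C6, C5, C3, C4 and C9. C3-C5 rises to a double bond, while C4-C3, C5-C6 and C9-S1 each drop to a single bond. Do the new bonds arise in the same step, and which of them has come further at the saddle point?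

The path has a single stage. The bond orders are of Wiberg's kind, in the IAO basis and the charges are IAO charges, at B3LYP-D3(BJ)/def2-SVP. The optimised saddle point, with a single imaginary frequency of 255i cm-1, has C4-C9 at 2.73 Å and C6-S1 at 2.13 Å at the transition state. The bond order of C6-S1 at the transition state, 0.61, is larger than that of C4-C9, 0.23. Along the path C4-C9 lags behind C6-S1. Where between the two ends of the path does this structure lie? The two forming bonds have made 42% of their change in bond order on average at the transition state, and the saddle point is central.

Which partner gives electrons? The gap from the HOMO of partner B to the LUMO of partner A at B3LYP-D3(BJ)/def2-SVP, 3.4 eV, is smaller than the gap from the HOMO of partner A to the LUMO of partner B at B3LYP-D3(BJ)/def2-SVP, 5.3 eV, and partner B has given up 0.11 e of charge at the transition state.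

How high is the climb? What follows is free energy (low modes after Grimme, 1 atm) at ωB97M-V/def2-TZVP on geometries from B3LYP-D3(BJ)/def2-SVP in the gas phase, with each barrier counted from the separated molecules, wherever nothing else is named. For this step the calculation gives a 35.7 kcal/mol barrier above the separated molecules, in free energy (low modes after Grimme, 1 atm) at ωB97M-V/def2-TZVP//B3LYP-D3(BJ)/def2-SVP in the gas phase. What does bending each partner into shape cost? The electronic distortion energy of partner A at B3LYP-D3(BJ)/def2-SVP in the gas phase, 18.6 kcal/mol, is larger than that of partner B, 11.2 kcal/mol. Against this stands an electronic interaction energy of -16.9 kcal/mol between the two distorted partners at the transition state at B3LYP-D3(BJ)/def2-SVP in the gas phase. Where does the step end? The calculation places its end at a reaction energy of -12.4 kcal/mol between the separate, relaxed molecules of the two sides, in free energy (low modes after Grimme, 1 atm) at ωB97M-V/def2-TZVP//B3LYP-D3(BJ)/def2-SVP in the gas phase.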